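Groups at the reacting atoms in `[CH:8]#[N+:7][NH-:1].N#CC/[N:9]=[CH:5]/c1ccccc1>>N#CC[N:9]1[CH:8]=[N:7][NH:1][C@H:5]1c1ccccc1`: C5 carries a phenyl ring and a hydrogen, N9 carries a cyanomethyl group, and C8 and N1 each carry a hydrogen. As drawn, from left to right, this step is a 1,3-dipolar cycloaddition of a nitrile imine to an imine.

On the left stand two molecules. One is a chain of three atoms, C8, N7 and N1, with a triple bond between C8 and N7, a formal plus charge on N7 and a formal minus charge on N1. The other is an imine with a double bond between N9 and C5, and a methylene group links N9 to the cyano group. On the right stands one neutral molecule, built around a five-membered ring of N9, C8, N7, N1 and C5: three nitrogens and two carbons. C8-N9 forms between the end carbon of the chain and the imine nitrogen. N1-C5 forms between the end nitrogen of the chain and the imine carbon. C8-N7 drops to a double bond, and N9-C5 drops to a single bond. The formal charges on N7 and N1 are gone. N9 is now bonded to C8, C5 and the methylene carbon. C5 is now a stereocentre, bonded to N9, N1, the phenyl ring and its hydrogen, and it is drawn with one configuration.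

All energies are electronic energies in the gas phase; reaction energies are differences between the separate, relaxed molecules of the two sides; both levels are run on one set of geometries, from B3LYP-D3(BJ)/def2-SVP. From M06-2X/def2-TZVP to ωB97M-V/def2-TZVP this step's reaction energy goes from -57.0 kcal/mol to -60.0 kcal/mol, a shift of -3.0 kcal/mol. In this class, with 49 steps counted, the shift has its median at -2.6 kcal/mol; -3.2 kcal/mol to -1.9 kcal/mol holds eight of ten; among those counted, this step lies inside that span. Given a further step of the class, the reaction energy at ωB97M-V/def2-TZVP is estimated as the one at M06-2X/def2-TZVP less 2.6 kcal/mol, with a margin of 0.7 kcal/mol, as far as that span reaches from the median; such a margin covers the move from one level to the other and says nothing of the error left at the second. This step by the rule: -57.0 kcal/mol less 2.6 kcal/mol comes to -59.6 kcal/mol; the calculation at ωB97M-V/def2-TZVP has -60.0 kcal/mol; 0.4 kcal/mol apart, inside the margin.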